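Notes to self on the formyl shift in `N[C:1](=[O:3])N[O:9][CH:8]=O`. Start with what the drawing shows. C1 is the urea carbon: it carries a free amino group, a double bond to O3, and a second nitrogen. That second nitrogen is bonded to O9, and O9 carries the formyl carbon C8, which has its own carbonyl oxygen and one hydrogen. The product is `N[C:1]1([O:3][CH:8]=O)N[O:9]1`. In it C1 has four single bonds: to the amino group, to the ring nitrogen, to O9 and to O3. C1, the nitrogen and O9 make a three-membered ring, and the formyl group now hangs on O3.

So the bookkeeping is this. C8-O3 forms. C8-O9 breaks. C1-O9 forms. C1-O3 drops to a single bond. The reacting atoms C1, O3, C8 and O9 make a ring of four atoms at the transition state. The labelled version for reference: `N[C:1](N[O:9][CH:8]=O)=[O:3]>>N[C:1]1([O:3][CH:8]=O)N[O:9]1`.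

What would one expect from the structures alone? The forecaster reasoned that the lone pair of O3 would reach for C8 at the start, since the two nitrogens on C1 should push electron density onto O3 and the formyl carbon should be an open electrophile. The forecaster pictured C1 turning electrophilic as its double bond goes, so that O9 would swing onto C1 at the end. It reasoned that the attack at C8 and the closure at C1 would fall into separate stretches of one path, so a profile in two stages through one saddle was expected. The forecaster argued that the small ring with its weak nitrogen-oxygen bond and the lost conjugation of the urea should make the step costly and uphill. The transition state was therefore expected to be late and to look like the product. The barrier was guessed from the same two costs.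

Conventions before any number: the level is B3LYP-D3(BJ)/def2-SVP in the gas phase and the energies are given in electronic energy, unless something else is named; a barrier is counted from the minimum at the reactant end of the path. Also, by bond order is meant the Wiberg bond order in the IAO basis.

Now along the path, from the reactant end. What to look at in the opening quarter is the formyl carbon and its two oxygens, with the C1 to O9 distance alongside: at 25% of the stretch of the path in which the bonds change the electronic energy at B3LYP-D3(BJ)/def2-SVP in the gas phase is 36.3 kcal/mol above the minimum at the reactant end of the path, with C1-O9 at 2.10 Å (bond order 0.04), C8-O3 at 1.91 Å (0.25), C8-O9 at 1.58 Å (0.76).

Where is the top? The calculation puts it like this: the transition state comes at 55% of the stretch of the path in which the bonds change. The climb comes out as a 57.9 kcal/mol barrier in electronic energy above the minimum at the reactant end of the path at B3LYP-D3(BJ)/def2-SVP in the gas phase. On the same geometries the calculation also gives a 56.7 kcal/mol barrier in electronic energy above the minimum at the reactant end of the path at ωB97M-V/def2-TZVP//B3LYP-D3(BJ)/def2-SVP in the gas phase. On the height, the blind forecast of 45.0 kcal/mol for the barrier in electronic energy above the minimum at the reactant end of the path at B3LYP-D3(BJ)/def2-SVP in the gas phase came out 12.9 kcal/mol too low.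

On the position of the saddle, the blind forecast that the transition state would be late does not hold: judged by how far the bond changes have come, the transition state is central.

Next question: how do the bond changes line up? For the closure of the small ring against the formyl transfer, the forecast that C8-O3 would change before C1-O9 along the path holds: along the path C8-O3 changes before C1-O9. Along the path C1-O9 lags behind C8-O9. On the shape of the profile, the blind forecast that the path would run in two stages does not hold: the path has a single stage.

What remains is the product end, where the thing to check is the small ring at C1 and how far C8 has moved from O9: at 100% of the stretch of the path in which the bonds change the electronic energy at B3LYP-D3(BJ)/def2-SVP in the gas phase is 42.0 kcal/mol above the minimum at the reactant end of the path, with C1-O9 at 1.40 Å (bond order 0.88), C8-O3 at 1.37 Å (0.98), C8-O9 at 2.59 Å (0.02).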